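Take the drawing in front of you: `C[CH:6]=[N+:5]=[N-:9].N#CC[N:2]=[CH2:3]>>C[C@@H:6]1[N:5]=[N:9][N:2](CC#N)[CH2:3]1`. Which groups sit on the reacting atoms? C6 carries a methyl group and one hydrogen, and it is bonded to N5, which in turn is bonded to the terminal N9. In the other molecule, C3 is a bare methylene end, double-bonded to N2, and N2 carries a methylene group that bears the cyano group. That cyano group stays outside the reacting atoms on both sides of the arrow.

As drawn, from left to right, this step is a 1,3-dipolar cycloaddition of a diazo compound to an imine.

Partner A is `C[CH:6]=[N+:5]=[N-:9]`, which bears N5, C6 and N9, and partner B is `[CH2:3]=[N:2]CC#N`, which bears N2 and C3. What has to happen to the bonds? Two bonds form, C6-C3 and N9-N2, and they close a ring of five atoms: C6, N5, N9, N2 and C3. In the drawn product, C6-N5 drops to a single bond and C3-N2 drops to a single bond.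

Now you need a yardstick for bonding: charges are IAO charges and bond orders are Wiberg bond orders in the IAO basis, at B3LYP-D3(BJ)/def2-SVP. With that in hand, you can put the open questions. Which new bond has come further at the saddle point? Where does that point lie between the two ends? Which partner gives up electrons?

Start with the geometry. The optimised structure has lengths of 2.05 Å for C6-C3 and 2.31 Å for N9-N2 at the transition state. The finished ring has C6-C3 at 1.54 Å at the product end of the path and N9-N2 at 1.38 Å. And in terms of bonding? The saddle point has a bond order of 0.46 for C6-C3 at the transition state and a bond order of 0.26 for N9-N2. Put as progress, C6-C3 stands at 46% of its change in bond order, and N9-N2 stands at 24% of its change in bond order. C6-C3 is further along than N9-N2 at the transition state.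

What about the old bonds? Here the calculation finds a bond order of 1.19 for C6-N5 at the transition state, a bond order of 1.54 for C3-N2 and a bond order of 2.36 for N5-N9.

So where on the path are we? The two forming bonds have made 35% of their change in bond order on average, and the saddle point is early. The path has a single stage.

Now the electrons. Partner A has given up 0.22 e of charge at the transition state, and partner B has taken up 0.22 e of charge at the transition state. Look at one atom on each side: C6 runs from a charge of -0.24 e on C6 at the reactant end of the path to a charge of -0.11 e on C6 at the transition state, and N2 runs from a charge of -0.23 e on N2 at the reactant end of the path to a charge of -0.34 e on N2 at the transition state.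

Only now do you ask how high the climb is. For the energies, what follows is electronic energy at ωB97M-V/def2-TZVP on geometries from B3LYP-D3(BJ)/def2-SVP in the gas phase, with each barrier counted from the complex of the two partners, wherever nothing else is named. The calculation gives a barrier that comes to 14.7 kcal/mol in electronic energy above the complex of the two partners at ωB97M-V/def2-TZVP//B3LYP-D3(BJ)/def2-SVP in the gas phase.

Does a polar medium shift it? At B3LYP-D3(BJ)/def2-SVP, in electronic energy, the SMD (solvation model based on density) continuum model of acetonitrile in place of the gas phase moves the barrier, counted from the separated molecules, by 0.5 kcal/mol: the two values count as about the same.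

And where does the step end? The ring closes the path with a -28.3 kcal/mol reaction energy in electronic energy between the minima at the two ends of the path at ωB97M-V/def2-TZVP//B3LYP-D3(BJ)/def2-SVP in the gas phase.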